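Which bonds have to be made and broken in `C[c:7]1[n:9][cH:11][cH:6][n:1][n:4]1.CS[C:2](C)=[CH2:10]>>CS[C@@:2]1(C)[C@:7]2(C)[N:9]=[CH:11][C@@H:6]([N:1]=[N:4]2)[CH2:10]1`, and how high is the barrier of that step?

The step drawn here, read from left to right, is a Diels-Alder reaction of an azine with an alkene.

Two new bonds have to be made, C7-C2 and C6-C10, and no bond breaks outright: every other change is one of bond order. C2-C10 drops to a single bond. Inside the ring, C7-N4, N1-C6, C7-N9 and C11-C6 each drop to a single bond, while N4-N1 and N9-C11 each rise to a double bond.

Now look at the two molecules that carry these atoms. The azine `C[c:7]1[n:9][cH:11][cH:6][n:1][n:4]1` is a six-membered ring of three nitrogen atoms and three carbon atoms. C7 bears a methyl group and stands between N9 and N4. C6 and C11 each bear a hydrogen. C7 and C6 are joined through N9 and C11 on one path and through N4 and N1 on the other. The alkene `[CH2:10]=[C:2](C)SC` has its double bond between C2 and C10. C10 is a methylene end, and C2 bears a methyl group and a methylthio group.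

The product `CS[C@:2]1(C)[CH2:10][C@H:6]2[CH:11]=[N:9][C@:7]1(C)[N:4]=[N:1]2` is a bicycle: C7 and C6 are now its bridgeheads, linked by three two-atom bridges, C2-C10, N4-N1 and N9-C11. C7 bears its methyl group and the new bond to C2, which holds the methyl and methylthio groups. C6 keeps its hydrogen and bears the new bond to C10.

Geometries from B3LYP-D3(BJ)/def2-SVP; on them electronic energies in the gas phase, barriers from the separated molecules. The barrier of this step: 23.8 kcal/mol at M06-2X/def2-TZVP; 24.4 kcal/mol at ωB97M-V/def2-TZVP; the move, +0.6 kcal/mol. The class's own record, 221 steps computed alike: a median move of +0.3 kcal/mol, eight of ten from -0.1 kcal/mol to +0.6 kcal/mol: this step lies at the upper edge of that span. A small median move, +0.3 kcal/mol: on a next step of this class computed alike allow for 0.4 kcal/mol around the barrier at M06-2X/def2-TZVP with the median added: so near the sum came to the barrier at ωB97M-V/def2-TZVP in eight of ten or more of these steps. This step's own sum, 24.1 kcal/mol, misses its barrier at ωB97M-V/def2-TZVP by 0.3 kcal/mol: within the allowance.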